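`C/[CH:8]=[N+:3](/C)[O-:5].C/[N:6]=[CH:9]/CC(F)(F)F>>C[C@H:8]1[N:3](C)[O:5][C@@H:9](CC(F)(F)F)[N:6]1C`

`C/[CH:8]=[N+:3](/C)[O-:5].C/[N:6]=[CH:9]/CC(F)F>>C[C@@H:8]1[N:3](C)[O:5][C@H:9](CC(F)F)[N:6]1C`

The two reactions shown share their class: either one, taken from left to right as drawn, is a 1,3-dipolar cycloaddition of a nitrone to an imine.

Both reactions start from the same nitrone, and in both the partner is an imine with a methyl group on N6. In each case the left-hand side holds two molecules: the nitrone, with C8 double-bonded to N3, a positive charge on N3 and a negative charge on O5, and the imine, with N6 double-bonded to C9. The right-hand side holds one molecule, a five-membered ring running C8, N3, O5, C9, N6 and back to C8.

Read as a ring synthesis, C8-N6 forms and O5-C9 forms. C8-N3 drops to a single bond, and N6-C9 drops to a single bond. The formal charges on N3 and O5 are gone on the right-hand side.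

The one change of group lies in the side chain on C9. In the trifluoromethyl member that chain is a methylene carbon carrying the trifluoromethyl group; in the difluoromethyl member the methylene carbon carries the difluoromethyl group, where a hydrogen replaces one fluorine. On each side a methylene carbon stands between the group and C9: the group sits further off from the atoms whose bonds change.

Right-hand side less left-hand side, taken between the separate, relaxed molecules of the two sides: that is either member's reaction energy; which member has the lower, that is the more negative, reaction energy is said only for differences above 1.0 kcal/mol; the same structures, those optimised in the gas phase, are used in both media; what is compared throughout is the electronic reaction energy at B3LYP-D3(BJ)/def2-SVP.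

In the gas phase the reaction energy of the trifluoromethyl member is -23.6 kcal/mol and that of the difluoromethyl member -24.8 kcal/mol: the difluoromethyl member is lower in reaction energy by 1.2 kcal/mol.

The reaction energies in a conductor-like polarizable continuum model of toluene are -20.5 kcal/mol (the trifluoromethyl member) and -21.5 kcal/mol (the difluoromethyl member); with a difference of 1.0 kcal/mol no lower member is named.

The difluoromethyl member's reaction energy less the trifluoromethyl member's equals the energy of an exchange on paper, in which the difluoromethyl member's reaction runs forwards and the trifluoromethyl member's backwards.

Between the gas phase and the conductor-like model of toluene the shifts in reaction energy are +3.1 kcal/mol for the trifluoromethyl member, +3.3 kcal/mol for the difluoromethyl member; that takes the difference from -1.2 kcal/mol to -1.0 kcal/mol: a change of 0.2 kcal/mol.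

For 30 pairs from 44 reactions of the class, one reaction energy shifts by 2.5 kcal/mol and a pair's difference by 0.2 kcal/mol (median sizes); in eight pairs out of ten the difference changes by 0.3 kcal/mol at most; of 23 pairs with a lower member in the gas phase, that member is still the lower in the conductor-like model of toluene in 21, the other one in none, and the call is too close in 2; this pair is part of that count.

If the pair is a new one of this class, the difference in the gas phase is kept as the estimate in the conductor-like model of toluene, with 0.3 kcal/mol either way covering eight cases out of ten; in 21 of the 23 ranked pairs the lower member stays the same; single reaction energies are shifted at least twice as much, 2.5 kcal/mol against 0.2 kcal/mol in the median; the counts compare one setting with the other and give no verdict on the continuum model.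

This pair: a change of 0.2 kcal/mol in the difference, within the 0.3 kcal/mol that covers eight pairs in ten; the ranking that can be given in the gas phase, with the difluoromethyl member lower, is too close to call in the conductor-like model of toluene.

How often such an estimate holds was counted on some computed cases of the class; for further cases it may hold less often.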